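What sits on the reacting atoms? In `FC(F)(F)[n:2]1[n:4][n:6][c:1](-c2ccccc2)[n:7]1` the ring has five atoms, four nitrogens and one carbon. Going round it one meets C1, N7, N2, N4 and N6. C1 carries a phenyl ring, N2 carries a trifluoromethyl group, and N4, N6 and N7 carry no group at all. N2 is bonded to N4 and to N7, and C1 is bonded to N6 and to N7. The drawing already says what has to happen in `FC(F)(F)[n:2]1[n:4][n:6][c:1](-c2ccccc2)[n:7]1>>FC(F)(F)[N-:2][N+:7]#[C:1]c1ccccc1.[N:4]#[N:6]`: C1-N6 breaks, N2-N4 breaks, and the pair N4 and N6 leaves as dinitrogen. What stays behind is an open chain in which C1, still bearing its phenyl ring, is joined to N7 and N7 to N2. The drawn formal charges of that chain are negative on N2 and positive on N7.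

What differs from member to member? Only the group on N2. The phenyl ring on C1 is the same throughout. In `CCC[n:2]1[n:4][n:6][c:1](-c2ccccc2)[n:7]1` and `CC[n:2]1[n:4][n:6][c:1](-c2ccccc2)[n:7]1` the group is a saturated chain, propyl and ethyl, bound to N2 through a methylene carbon. In `Cc1ccc(-[n:2]2[n:4][n:6][c:1](-c3ccccc3)[n:7]2)cc1` N2 bears a ring carbon of the 4-methylphenyl group, with the methyl group opposite the point of attachment. In the trifluoromethyl member N2 bears a carbon with three fluorines on it. Each group stands right on an atom that loses a ring bond. That gives three kinds of attachment: two chains, one ring and one carbon bearing fluorine.

What would one expect before any energy is known? The forecaster reasoned that groups able to take up negative charge on N2 should lower the barrier. The forecaster expected that the 4-methylphenyl member would have the lowest barrier, because its ring should be conjugated with N2. The forecaster thought that the trifluoromethyl group would pull electron density away from N2 and stabilise the charge there. It judged that this member should come second. The forecaster argued that the ethyl and propyl groups would have no way to accept charge. It expected that these two members would have the highest barriers. The forecaster guessed that propyl would sit just above ethyl, because propyl should release slightly more electron density.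

How high are the barriers, then? The yardstick has to be fixed beforehand. Energies are given in electronic energy at ωB97M-V/def2-TZVP//B3LYP-D3(BJ)/def2-SVP in the gas phase, unless something else is named, and a barrier is counted from the minimum at the reactant end of the path. The blind forecast that the barriers would rise in the order the 4-methylphenyl member, the trifluoromethyl member, the ethyl member and the propyl member does not hold: in rising order of the barrier in electronic energy above the minimum at the reactant end of the path at ωB97M-V/def2-TZVP//B3LYP-D3(BJ)/def2-SVP in the gas phase: the trifluoromethyl member, 37.2 kcal/mol; the 4-methylphenyl member, 47.7 kcal/mol; the ethyl member, 52.0 kcal/mol, and the propyl member, 52.2 kcal/mol, about the same. Behind that sequence stands a range of 15.0 kcal/mol between the lowest and the highest value of the barrier in electronic energy above the minimum at the reactant end of the path at ωB97M-V/def2-TZVP//B3LYP-D3(BJ)/def2-SVP in the gas phase in the series.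

Which other quantity moves from member to member along with these barriers? Asking about one at a time is the only fair way. One candidate is the energy of the whole step, from the ring to the products. In rising order of the reaction energy in electronic energy between the minima at the two ends of the path at ωB97M-V/def2-TZVP//B3LYP-D3(BJ)/def2-SVP in the gas phase: the trifluoromethyl member, 7.5 kcal/mol; the 4-methylphenyl member, 21.9 kcal/mol; the ethyl member, 27.2 kcal/mol, and the propyl member, 27.4 kcal/mol, about the same. Does the reaction energy go along with the barrier here? Among the four members, in every pair that differs in both, the lower barrier in electronic energy above the minimum at the reactant end of the path at ωB97M-V/def2-TZVP//B3LYP-D3(BJ)/def2-SVP in the gas phase goes with the lower reaction energy between the minima at the two ends of the path.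

Now the transition state itself, and the distance C1-N6. In rising order of the length of C1-N6 at the transition state: the trifluoromethyl member, 1.75 Å; the 4-methylphenyl member, 1.79 Å; the ethyl member, 1.83 Å, and the propyl member, 1.83 Å, about the same. Does the C1-N6 distance at the transition state go along with the barrier? Among the four members, in every pair that differs in both, the lower barrier in electronic energy above the minimum at the reactant end of the path at ωB97M-V/def2-TZVP//B3LYP-D3(BJ)/def2-SVP in the gas phase goes with the shorter C1-N6 distance at the transition state.

The other ring bond that breaks is N2-N4. In rising order of the length of N2-N4 at the transition state: the ethyl member, 2.15 Å, and the propyl member, 2.16 Å, about the same; the trifluoromethyl member, 2.21 Å, and the 4-methylphenyl member, 2.22 Å, about the same. Does the N2-N4 distance at the transition state go along with the barrier? Among the four members, in every pair that differs in both, the lower barrier in electronic energy above the minimum at the reactant end of the path at ωB97M-V/def2-TZVP//B3LYP-D3(BJ)/def2-SVP in the gas phase goes with the longer N2-N4 distance at the transition state; in one further pair the barrier differs though that distance does not.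

The remaining thing to ask about is bond order. The bond orders are of Wiberg's kind, in the IAO basis, at B3LYP-D3(BJ)/def2-SVP. The transition state is late in all four members. How far has each breaking bond come at that point? C1-N6 stands at 57% of its change in bond order at the transition state of the trifluoromethyl member, and N2-N4 stands at 77% of its change in bond order. Turning to the 4-methylphenyl group, C1-N6 stands at 61% of its change in bond order at the transition state of the 4-methylphenyl member, and N2-N4 stands at 78% of its change in bond order. With the ethyl group on N2, C1-N6 stands at 63% of its change in bond order at the transition state of the ethyl member, and N2-N4 stands at 75% of its change in bond order. For the propyl group on N2, C1-N6 stands at 63% of its change in bond order at the transition state of the propyl member, and N2-N4 stands at 75% of its change in bond order.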